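Question: in the step `C[S@:4](=[O:5])[S:2][CH:3](c1ccncc1)c1ccncc1>>C[S:4][OH:5].c1cc([C:3](c2ccncc2)=[S:2])ccn1`, what is each molecule, which bonds are new and which are gone, and what does the reaction energy come to?

The left side is one molecule, `C[S@:4](=[O:5])[S:2][CH:3](c1ccncc1)c1ccncc1`. Two pyridine rings sit on C3, each bonded through the ring carbon opposite its nitrogen, and H3 is the one hydrogen on that carbon. S2 stands next to C3 and links it to S4, a sulfur that bears a methyl group and the doubly bonded oxygen O5 and is drawn with a defined configuration.

The step drawn here, read from left to right, is a syn elimination of a thiosulfinate over five centres, giving a thiocarbonyl compound and a sulfenic acid.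

The right side is two molecules. `C[S:4][OH:5]` is the sulfenic acid, in which O5 carries the former H3 as a hydroxyl group on S4. `[S:2]=[C:3](c1ccncc1)c1ccncc1` is the thiocarbonyl compound, in which S2 is a terminal sulfur. One bond is new on the product side: H3-O5 forms. Two bonds are gone: H3-C3 breaks, and S2-S4 breaks. C3-S2 rises to a double bond. S4-O5 drops to a single bond. C3 has four bonded partners on the left and three on the right. S4 has three on the left and two on the right, and its drawn configuration is gone. C3, S2, S4, O5 and H3 are the five atoms of the ring at the transition state.

Both reaction energies are differences between the separate, relaxed molecules of the two sides, product side less reactant side; throughout this class one molecule becomes two; the level is B3LYP-D3(BJ)/def2-SVP in the gas phase, for geometries and harmonic frequencies too; each species counts as an ideal gas at 1 atm, 298.15 K. A correction of -14.2 kcal/mol leads from this step's reaction energy of 11.3 kcal/mol in electronic energy to -2.9 kcal/mol in free energy. One molecule ends as two, so vibration has turned into free motion: the entropy term alone comes to -12.5 kcal/mol; the rest of the correction, -1.7 kcal/mol, is zero-point energy and thermal enthalpy. Across all classes, over 8,144 computed steps in which one molecule becomes two (none larger than 24 non-hydrogen atoms), the correction has a median of -15.1 kcal/mol, and four in five lie between -17.1 kcal/mol and -13.3 kcal/mol; where no class is known, take 15.1 kcal/mol off the electronic reaction energy and keep a margin of 2.0 kcal/mol. The margin is too narrow for some kinds of splitting, though, which take off about 18 kcal/mol. Counting this class alone, 83 steps give a median correction of -14.2 kcal/mol, four in five between -15.4 kcal/mol and -13.5 kcal/mol; the step told here stands inside that range. Knowing the class sharpens the estimate: take 14.2 kcal/mol off the electronic reaction energy of a further step to reach the one in free energy, margin 1.2 kcal/mol, as far as that range reaches from the median; neither margin says how accurate a reaction energy is at this level: each measures the spread of the correction. On this step the coarser rule gives -3.8 kcal/mol against -2.9 kcal/mol computed: 0.9 kcal/mol apart, inside the coarser rule's margin of 2.0 kcal/mol. With the class's median, 11.3 kcal/mol less 14.2 kcal/mol, the estimate for this step, -2.9 kcal/mol, meets the computed value to the tenth; on this step the class's rule is the closer of the two. The def2-SVP basis is too small for the bonds of oxidised sulfur. This step's electronic reaction energy is better taken from ωB97M-V/def2-TZVP, which on the same geometries gives +17.6 kcal/mol. In free energy that makes +3.4 kcal/mol, which is uphill, not downhill.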